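The bonds to be made in `C[C:5](C)=[S+:4][O-:2].C[C:3]#[C:9]c1ccccc1F>>C[C:5]1(C)[S:4][O:2][C:9](c2ccccc2F)=[C:3]1C` are C5-C3 and O2-C9, and as drawn no bond is broken outright. The step drawn here, read from left to right, is a 1,3-dipolar cycloaddition of a sulfine (a thiocarbonyl oxide) to an alkyne.

The sulfine `C[C:5](C)=[S+:4][O-:2]` is a chain of three atoms: C5, S4 and O2. C5 bears two methyl groups and is joined to S4 by a double bond. S4 carries a formal positive charge, and O2, joined to S4 by a single bond, carries a formal negative charge. The two ends of this chain, C5 and O2, are the atoms that take up new partners, while S4, in the middle, gains none. The alkyne `C[C:3]#[C:9]c1ccccc1F` has two different ends: C3 bears a methyl group, and C9 bears a phenyl ring with a fluorine on an ortho carbon. C5 bonds to the methyl-bearing C3, and O2 bonds to the aryl-bearing C9. At the saddle point the reacting atoms form a ring of five atoms.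

Two bonds form, C5-C3 and O2-C9. C5-S4 drops to a single bond, and C3-C9, triple in the alkyne, is double in the product. The line between S4 and O2 is drawn single on both sides. The formal charges on S4 and O2 are gone in the product `C[C:3]1=[C:9](c2ccccc2F)[O:2][S:4][C:5]1(C)C`. What is new in it is a five-membered ring that holds sulfur and oxygen as neighbours and a carbon-carbon double bond, and C5 is now a ring carbon bearing its two methyl groups.

Gas phase, electronic energies, barriers from the separated molecules; the geometries come from B3LYP-D3(BJ)/def2-SVP. From B3LYP-D3(BJ)/def2-SVP to B3LYP-D3(BJ)/def2-TZVP this step's barrier goes from 16.1 kcal/mol to 23.4 kcal/mol: by +7.3 kcal/mol. Its class, 511 steps computed alike, has a median of +8.2 kcal/mol for that change, with eight of ten from +6.9 kcal/mol to +9.8 kcal/mol: this step lies inside that span. The barrier at B3LYP-D3(BJ)/def2-SVP with the class's median added came within 1.6 kcal/mol of the barrier at B3LYP-D3(BJ)/def2-TZVP in eight of ten or more of these steps: allow for as much on a next step of the class. On this step itself 16.1 kcal/mol with the median added gives 24.3 kcal/mol, 0.9 kcal/mol from the 23.4 kcal/mol at B3LYP-D3(BJ)/def2-TZVP: within that allowance.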